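Bonds to make and break in `CO[C:2](=[O:7])[N-:9][N+:8]#[C:5]C1CCC1>>CO[c:2]1[o:7][c:5](C2CCC2)[n:8][n:9]1`: one bond forms, C5-O7, and none breaks outright; everything else on the path is a change of bond order. The reactant is an open chain. Reading along it: a carbonyl carbon, C2, carries a methoxy group and the carbonyl oxygen O7; N9, formally negative, sits on C2; N8, formally positive, comes next; C5 is triple-bonded to N8 and carries a cyclobutyl group. The atoms to track run O7, C2, N9, N8, C5 along the chain, and its two ends are what get joined. O7 bonds to C5 as the chain closes on itself. In the same step C2-O7 drops to a single bond, N9-C2 rises to a double bond, and C5-N8 goes from a triple bond to a double bond. The product has a new five-membered ring made of two carbons, two neighbouring nitrogens and one oxygen. The formal charges of the reactant are gone from it, with N8 and N9 both neutral as drawn.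

Of this reaction's class 31 reactions are computed by us and summarised on a card (the numbers of one class's reactions, counted together); each is, as drawn, a ring closure of an N-acyl nitrile imine to a 1,3,4-oxadiazole; without exception they start from a nitrile imine with a methoxycarbonyl group on the end nitrogen and a carbon group on the nitrile carbon. Energies are electronic energies at ωB97M-V/def2-TZVP//B3LYP-D3(BJ)/def2-SVP in the gas phase; a barrier counts from the minimum at the reactant end of the path. With 7.0 kcal/mol as their median, eight of ten of the card's barriers fall between 6.4 kcal/mol and 7.9 kcal/mol. Tried on its own members, each left out in turn, the median of the others misses the calculated barrier by 0.6 kcal/mol on the mean; 90% of these estimates lie within two kcal/mol. Left out in its turn, this reaction is given 7.0 kcal/mol. The calculation on this reaction itself puts the barrier at 6.8 kcal/mol. Against the card's middle eight tenths this barrier lies inside the span. The estimate stands 0.2 kcal/mol too high, which is smaller than the 0.6 kcal/mol that the card errs by on the mean. At the saddle point, C5-O7: between 2.17 Å and 2.24 Å in eight of ten of the card's reactions, 2.23 Å by the card's estimate, 2.24 Å in the calculation.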